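A: Take `CC(=O)c1cccc[c:9]1[N+:2]#[C-:8]>>CC(=O)c1cccc[c:9]1[C:8]#[N:2]`: C9-C8 forms and C9-N2 breaks, and those are the only two bonds that change.

B: What is C9 in the drawing?

A: A carbon of the benzene ring. On the left it carries N2, and N2 carries C8, so the ring holds an isocyano group. On the right it carries C8, and C8 carries N2, so the ring holds a cyano group.

B: And the formal charges?

A: In the reactant N2 is drawn with a plus and C8 with a minus. In the product both are drawn neutral.

B: Does the triple bond between those two atoms survive?

A: Yes, the two atoms are joined by a triple bond on both sides of the arrow. What moves is the point of attachment: C9 lets go of the nitrogen end and takes the carbon end of the same unit.

B: Does a second partner enter?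

A: None does. One molecule goes in and one comes out, with the same atoms in a new connection, so the step is an isomerisation.

B: And the acetyl group?

A: It stands on the ring carbon next to C9, and it is drawn the same on both sides of the arrow. Its carbonyl and its methyl group keep all their bonds, and the six-membered ring stays intact.

B: The work of the step then lies at C9, C8 and N2. How high is the barrier to that shift?

A: Each number in a solvent rests on single points at the gas-phase geometries, in electronic energy at B3LYP-D3(BJ)/def2-SVP, and is set against the gas phase; the barrier is counted from the minimum at the reactant end of the path; up to 0.5 kcal/mol counts as about the same.

A: The calculation gives this step a barrier of 42.0 kcal/mol in the gas phase.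

B: The structure at issue is the saddle point that links the isocyano form to the cyano form.

A: In the conductor-like model acetonitrile raises the barrier by 0.8 kcal/mol and toluene raises it by 0.4 kcal/mol: the second counts as about the same as in the gas phase.

B: In SMD acetonitrile raises the barrier by 0.3 kcal/mol and toluene raises it by 0.2 kcal/mol: both count as about the same as in the gas phase.

A: For each solvent the two continuum models, the conductor-like one and SMD, give barriers within 0.5 kcal/mol of each other.

B: Charges are IAO charges.

A: The labelled atoms are C9, the ring carbon that carries the group, N2, the nitrogen bonded to it in the reactant, and C8, the terminal carbon of that group; C9-C8 forms and C9-N2 breaks.

B: The labelled atoms bear about as much charge, whatever its sign, at the transition state as at the reactant end of the path.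

A: Take 100 steps computed alike whose labelled atoms bear about as much charge, signs aside, at the transition state: acetonitrile in the conductor-like model lowers the barrier in 51 of them, leaves it about the same in 33 and raises it in 16; this step is among the 16 with the higher barrier; in SMD acetonitrile leaves this step's barrier about the same.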